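In `CCCC(=O)[N:1]=[S@:5](C)[CH2:9][CH:6]=[CH2:2]>>CCCC(=O)[N:1]([CH2:2][CH:6]=[CH2:9])[S:5]C`, the eye of anyone who has only the structures goes straight to S5, which carries a methyl group and the allyl chain and stands joined to N1. N1 in turn bears the acyl group with its propyl chain. As drawn, from left to right, this step is a [2,3] rearrangement of an allyl sulfilimine to an N-allyl sulfenamide. As drawn, C2-N1 forms and C9-S5 breaks, while C2-C6 drops to a single bond and C6-C9 rises to a double bond. The methyl group stays on S5 and the acyl group stays on N1 from one side to the other.

The forecaster reasoned that the formally charge-separated unit between sulfur and nitrogen would be the source of the driving force. It reasoned that the neutral product with its ordinary sulfur-nitrogen single bond would relieve that separation. The forecaster concluded that the step should therefore release energy clearly, and that the transition state should lie on the early side. The forecaster expected the breaking bond to be stretched only moderately at that point, and expected the forming bond to be still long and largely unbuilt. It reasoned that soft sulfur would give up its long and polarizable bond to carbon at low cost, and that this should keep the barrier down.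

The calculation locates a saddle point with a single imaginary frequency of 258i cm-1, and the path has a single stage. Within the motion across that saddle point, of the stretching of the two forming and breaking bonds in the imaginary mode, C2-N1 makes up 53%. The height of the step is the next question. Barriers are counted from the reactant at its lowest located minimum; unless something else is named they are given in electronic energy, in the gas phase, at M06-2X/def2-TZVP//B3LYP-D3(BJ)/def2-SVP. The calculation gives the step a 23.1 kcal/mol barrier in electronic energy above the reactant at its lowest located minimum at M06-2X/def2-TZVP//B3LYP-D3(BJ)/def2-SVP in the gas phase. The blind forecast of 19.0 kcal/mol for the barrier in electronic energy above the reactant at its lowest located minimum at M06-2X/def2-TZVP//B3LYP-D3(BJ)/def2-SVP in the gas phase lies 4.1 kcal/mol under the calculated value. Between the two sides of the step stands a reaction energy of -21.0 kcal/mol in electronic energy between the separate, relaxed molecules of the two sides at M06-2X/def2-TZVP//B3LYP-D3(BJ)/def2-SVP in the gas phase.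

The geometry of the two bonds that change as drawn comes next. On the sulfur side, the optimised path starts with C9-S5 at 1.85 Å at the reactant end of the path, and the saddle point has C9-S5 at 2.34 Å at the transition state. The forecast of 2.35 Å for C9-S5 is 0.01 Å longer than the calculated value and counts as a hit. On the nitrogen side, the path ends with C2-N1 at 1.47 Å at the product end of the path, and the saddle point has C2-N1 at 2.31 Å at the transition state. For this distance, the forecast of 2.25 Å for C2-N1 is 0.06 Å shorter than the calculated value and counts as a hit.

A measure of bonding and of charge is needed from here on, and charges are IAO charges and bond orders are Wiberg bond orders in the IAO basis, at B3LYP-D3(BJ)/def2-SVP. The path starts from S5 with a charge of 0.87 e at the reactant end of the path and reaches S5 with a charge of 0.60 e at the transition state. On the nitrogen side it starts from N1 with a charge of -0.69 e at the reactant end of the path and reaches N1 with a charge of -0.56 e at the transition state. The saddle point carries a bond order of 0.26 for C2-N1 and a bond order of 0.45 for C9-S5. Within the allyl chain it carries a bond order of 1.56 for C2-C6 and a bond order of 1.38 for C6-C9. Set side by side, C2-N1 has covered 26% of the way to its product bond order, and C9-S5 has covered 50% of the way to its product bond order. At the transition state, C9-S5 is further along than C2-N1, and the calculation adds a synchronicity of 0.68 at the transition state. On average the two forming and breaking bonds stand at 38% of their change in bond order at the transition state. On the position of the saddle point along the path, the blind forecast that the transition state would be early holds: the saddle point is early.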